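Which way round does `[O-][N+]#CC(F)(F)F` add to `C=C(CC)C(=O)OC`?

Let us begin with the drawn structures, this time with atom labels. In `FC(F)(F)[C:1]#[N+:9][O-:7]` the trifluoromethyl group sits on C1, and C1 is joined to N9, which carries O7. In `CC[C:8](C(=O)OC)=[CH2:6]`, C8 bears the ethyl group and the ester group, and C6 is the methylene end of the double bond. Look at the ends of each partner. The three-atom chain ends in C1 and O7, and the double bond ends in C6 and C8. Each end of the chain must bond to one end of the double bond, and there are two ways to pair them.

One way is the substituted carbon at oxygen path, `FC(F)(F)[C:1]#[N+:9][O-:7].CC[C:8](C(=O)OC)=[CH2:6]>>CC[C@:8]1(C(=O)OC)[O:7][N:9]=[C:1](C(F)(F)F)[CH2:6]1`. Here C1-C6 forms and O7-C8 forms. Walk around the product ring from C8 and you pass O7, N9, C1 and C6 in turn. The other way is the substituted carbon at carbon path, `FC(F)(F)[C:1]#[N+:9][O-:7].CC[C:8](C(=O)OC)=[CH2:6]>>CC[C@:8]1(C(=O)OC)[C:1](C(F)(F)F)=[N:9][O:7][CH2:6]1`. Here C1-C8 forms and O7-C6 forms. Walk around this product ring from C8 and you pass C1, N9, O7 and C6. Each product has a five-membered ring, and in each one C6-C8 drops to a single bond and C1-N9 drops from a triple to a double bond. The atoms are the same on both paths; only the pairing of the ends differs.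

That leaves some questions open. How far have the new bonds come at each transition state? How high is each barrier? How evenly do the two new bonds develop on each path?

We can take the bonds to begin with, and one definition comes in here: by bond order is meant the Wiberg bond order in the IAO basis, at B3LYP-D3(BJ)/def2-SVP. On both paths the reacting atoms form a ring of five atoms at the transition state, with the ester carbonyl group s-cis to the C6-C8 double bond. C1-C6 has made 28% of its change in bond order at the transition state of the substituted carbon at oxygen path, while O7-C8 has made 16% of its change in bond order. On average the two forming bonds stand at 22% of their change in bond order. Turning to the rival path, C1-C8 has made 28% of its change in bond order at the transition state of the substituted carbon at carbon path, and O7-C6 has made 27% of its change in bond order. On average the two forming bonds stand at 27% of their change in bond order. Where do these structures stand along the way? The transition state is early in both paths.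

Now we can turn to the energies. The level is ωB97M-V/def2-TZVP//B3LYP-D3(BJ)/def2-SVP in the gas phase and the energies are given in electronic energy, unless something else is named; a barrier is counted from the separated molecules. Setting the two transition states beside each other, from the substituted carbon at carbon path to the substituted carbon at oxygen path the barrier in electronic energy above the separated molecules at ωB97M-V/def2-TZVP//B3LYP-D3(BJ)/def2-SVP in the gas phase goes down by 2.9 kcal/mol, from 11.3 kcal/mol to 8.4 kcal/mol. The substituted carbon at oxygen path is favoured over the substituted carbon at carbon path, of the paths computed.

What sets the two transition states apart? Take the evenness of the bond making: the synchronicity at the transition state of the substituted carbon at oxygen path, 0.71, is smaller than that at the transition state of the substituted carbon at carbon path, 0.98. What about the two products, measured from the same starting molecules? The reaction energy in electronic energy between the separate, relaxed molecules of the two sides at ωB97M-V/def2-TZVP//B3LYP-D3(BJ)/def2-SVP in the gas phase on the substituted carbon at carbon path, -52.6 kcal/mol, is higher than that on the substituted carbon at oxygen path, -56.1 kcal/mol. For a final comparison of the two paths, the barrier in electronic energy above the separated molecules at B3LYP-D3(BJ)/def2-SVP in the gas phase on the substituted carbon at oxygen path, 3.2 kcal/mol, is lower than that on the substituted carbon at carbon path, 5.8 kcal/mol.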